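In `C[N:5]=[N+:4]=[N-:2].Fc1c(F)c(F)c([C:7]#[CH:6])c(F)c1F>>C[n:5]1[n:4][n:2][c:7](-c2c(F)c(F)c(F)c(F)c2F)[cH:6]1`, two bonds have to be made, N5-C6 and N2-C7. Nothing in the drawing is severed: N5-N4, N4-N2 and C6-C7 stay in place as links of the product's five-membered ring. N5 carries the methyl group, C7 carries the pentafluorophenyl ring and C6 keeps its hydrogen. Read around the new ring, the atoms run N5, N4, N2, C7, C6 and back to N5, so the two substituents stand on N5 and C7.

The step drawn here, read from left to right, is a 1,3-dipolar cycloaddition of an azide to an alkyne.

How high is the saddle point between the two ends of this step? Is that height one number, or several, according to the kind of energy quoted? Which terms move it, and in which direction? The saddle point is one structure throughout this discussion, and only the energy attached to it changes.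

Unless something else is named, an energy here is an electronic energy at ωB97M-V/def2-TZVP on geometries from B3LYP-D3(BJ)/def2-SVP in the gas phase, and a barrier is counted from the separated molecules. The calculation gives the step a barrier in electronic energy above the separated molecules at ωB97M-V/def2-TZVP//B3LYP-D3(BJ)/def2-SVP in the gas phase that comes to 18.7 kcal/mol. That bare electronic energy is the starting point for every kind that comes next. Zero-point energy enters in the next kind, where the step has a barrier in electronic energy with zero-point energy above the separated molecules at ωB97M-V/def2-TZVP//B3LYP-D3(BJ)/def2-SVP in the gas phase that comes to 19.4 kcal/mol. Going from electronic energy to electronic energy with zero-point energy at B3LYP-D3(BJ)/def2-SVP in the gas phase moves the barrier, counted from the separated molecules, by 0.7 kcal/mol, which counts as about the same.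

The enthalpy of activation is the enthalpy of the saddle point minus that of the separated molecules, which brings the thermal terms and the pressure-volume term to the electronic energy and the zero-point energy. For enthalpy, the step comes out with a barrier in enthalpy above the separated molecules at ωB97M-V/def2-TZVP//B3LYP-D3(BJ)/def2-SVP in the gas phase that comes to 19.0 kcal/mol. Going from electronic energy to enthalpy at B3LYP-D3(BJ)/def2-SVP in the gas phase moves the barrier, counted from the separated molecules, by 0.3 kcal/mol, which counts as about the same.

Free energy is the next kind, and with the harmonic treatment of the vibrations the step has a barrier in free energy (harmonic, 1 atm) above the separated molecules at ωB97M-V/def2-TZVP//B3LYP-D3(BJ)/def2-SVP in the gas phase that comes to 30.9 kcal/mol. On the same comparison, going from electronic energy to free energy (harmonic, 1 atm) at B3LYP-D3(BJ)/def2-SVP in the gas phase raises the barrier, counted from the separated molecules, by 12.2 kcal/mol. The treatment of the low modes is the next choice. Handled after Grimme, the low modes give the step a barrier in free energy (low modes after Grimme, 1 atm) above the separated molecules at ωB97M-V/def2-TZVP//B3LYP-D3(BJ)/def2-SVP in the gas phase that comes to 32.0 kcal/mol.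

The standard state is the last choice. In the harmonic treatment, that choice gives a barrier in free energy (harmonic, 1 M) above the separated molecules at ωB97M-V/def2-TZVP//B3LYP-D3(BJ)/def2-SVP in the gas phase that comes to 29.0 kcal/mol. In the treatment after Grimme, it gives a barrier in free energy (low modes after Grimme, 1 M) above the separated molecules at ωB97M-V/def2-TZVP//B3LYP-D3(BJ)/def2-SVP in the gas phase that comes to 30.1 kcal/mol.

Where the step leads is a separate question from how high its barrier stands. The step has a reaction energy of -71.9 kcal/mol in electronic energy between the minima at the two ends of the path at ωB97M-V/def2-TZVP//B3LYP-D3(BJ)/def2-SVP in the gas phase. The path shows a reaction energy of -70.5 kcal/mol in electronic energy between the minima at the two ends of the path at B3LYP-D3(BJ)/def2-SVP in the gas phase.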